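Which bonds have to break in `O=[N+]([O-])[C@H]1[C@H](C(F)(F)F)[C@H:7]2[N:9]=[N:2][C@@H:8]1[CH:5]=[N:3]2>>O=[N+]([O-])[C@H]1[C@H](C(F)(F)F)[CH:7]=[N:3][CH:5]=[CH:8]1.[N:2]#[N:9]`? C8-N2 breaks and N9-C7 breaks, and N2 and N9 leave as dinitrogen. N2-N9 rises to a triple bond. C8-C5 rises to a double bond, C7-N3 rises to a double bond, and N3-C5 drops to a single bond. C8 is bonded to the ring carbon with the nitro group, C7 to the ring carbon with the trifluoromethyl group, and both groups stay on the six-membered ring of `O=[N+]([O-])[C@@H]1C=CN=C[C@H]1C(F)(F)F`. The step drawn here, read from left to right, is a retro-Diels-Alder loss of dinitrogen from the bridged adduct of an azine and an alkene or allene.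

What has to be known before anyone quotes a height for this step? Which energy is meant, and counted from where? Does the number shift when zero-point energy, enthalpy or free energy replaces electronic energy? Does it shift when the level changes on fixed geometries?

A height needs a convention: unless something else is named, barriers are counted from the reactant at its lowest located minimum and given in electronic energy, in the gas phase, at ωB97M-V/def2-TZVP//B3LYP-D3(BJ)/def2-SVP. The step then has a barrier of 9.1 kcal/mol above the reactant at its lowest located minimum, in electronic energy at ωB97M-V/def2-TZVP//B3LYP-D3(BJ)/def2-SVP in the gas phase.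

That number is bare electronic energy. What happens once zero-point energy enters? The calculation arrives at a barrier of 7.3 kcal/mol above the reactant at its lowest located minimum, in electronic energy with zero-point energy at ωB97M-V/def2-TZVP//B3LYP-D3(BJ)/def2-SVP in the gas phase. The same comparison can be made on the cheaper footing of the geometry's own level. At B3LYP-D3(BJ)/def2-SVP in the gas phase, electronic energy with zero-point energy in place of electronic energy lowers the barrier, counted from the reactant at its lowest located minimum, by 1.8 kcal/mol. Enthalpy comes next, with a barrier of 7.5 kcal/mol above the reactant at its lowest located minimum, in enthalpy at ωB97M-V/def2-TZVP//B3LYP-D3(BJ)/def2-SVP in the gas phase. At B3LYP-D3(BJ)/def2-SVP in the gas phase, enthalpy in place of electronic energy lowers the barrier, counted from the reactant at its lowest located minimum, by 1.6 kcal/mol.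

The free energy of activation is the difference in Gibbs energy between the saddle point and the starting minimum, the quantity that stands in a rate expression. The harmonic treatment brings a barrier of 7.1 kcal/mol above the reactant at its lowest located minimum, in free energy (harmonic, 1 atm) at ωB97M-V/def2-TZVP//B3LYP-D3(BJ)/def2-SVP in the gas phase. At B3LYP-D3(BJ)/def2-SVP in the gas phase, free energy (harmonic, 1 atm) in place of electronic energy lowers the barrier, counted from the reactant at its lowest located minimum, by 2.0 kcal/mol. What does the treatment of the low modes do? The step has a barrier of 7.1 kcal/mol above the reactant at its lowest located minimum, in free energy (low modes after Grimme, 1 atm) at ωB97M-V/def2-TZVP//B3LYP-D3(BJ)/def2-SVP in the gas phase. And the standard state? The harmonic treatment yields a barrier of 7.1 kcal/mol above the reactant at its lowest located minimum, in free energy (harmonic, 1 M) at ωB97M-V/def2-TZVP//B3LYP-D3(BJ)/def2-SVP in the gas phase, and the low-mode treatment yields a barrier of 7.1 kcal/mol above the reactant at its lowest located minimum, in free energy (low modes after Grimme, 1 M) at ωB97M-V/def2-TZVP//B3LYP-D3(BJ)/def2-SVP in the gas phase.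

Now hold the structures fixed and change only the level. One set of structures, the saddle point and the minima on both sides as optimised at B3LYP-D3(BJ)/def2-SVP, gives a barrier in electronic energy above the reactant at its lowest located minimum in the gas phase of 6.0 kcal/mol at B3LYP-D3(BJ)/def2-SVP, 5.9 kcal/mol at B3LYP-D3(BJ)/6-31G(d), 9.5 kcal/mol at ωB97X-D/6-311+G(d,p), 9.4 kcal/mol at ωB97X-D/def2-TZVP and 9.1 kcal/mol at ωB97M-V/def2-TZVP. How large is each move against the geometry's own level? Going from B3LYP-D3(BJ)/def2-SVP to B3LYP-D3(BJ)/6-31G(d)//B3LYP-D3(BJ)/def2-SVP, in electronic energy in the gas phase, moves the barrier, counted from the reactant at its lowest located minimum, by 0.1 kcal/mol: the two values count as about the same. Going from B3LYP-D3(BJ)/def2-SVP to ωB97X-D/6-311+G(d,p)//B3LYP-D3(BJ)/def2-SVP, in electronic energy in the gas phase, raises the barrier, counted from the reactant at its lowest located minimum, by 3.5 kcal/mol. Going from B3LYP-D3(BJ)/def2-SVP to ωB97X-D/def2-TZVP//B3LYP-D3(BJ)/def2-SVP, in electronic energy in the gas phase, raises the barrier, counted from the reactant at its lowest located minimum, by 3.4 kcal/mol.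

Where does the step lead? The path runs to a reaction energy of -36.3 kcal/mol between the minima at the two ends of the path, in electronic energy at B3LYP-D3(BJ)/def2-SVP in the gas phase. Its end stands at a reaction energy of -37.7 kcal/mol between the minima at the two ends of the path, in electronic energy at ωB97M-V/def2-TZVP//B3LYP-D3(BJ)/def2-SVP in the gas phase.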